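On seeing the structures, the forecaster thought of charge. The structures are these: `[Br:9][CH2:4]CCC[N:6]1[C@@H]2[C@@H](C2)C[C@H]1C(=O)N1[C@@H](C[C@H]2[C@@H]1C2)C#N>>C1[CH2:4][N+:6]2([C@H](C(=O)N3[C@@H]4[C@H](C[C@H]3C#N)C4)C[C@@H]3C[C@@H]32)CC1.[Br-:9]`. This is a cyclisation in which an amine expels bromide from its own chain. In the reactant, N6 is a ring nitrogen carrying a four-carbon chain, and the terminal carbon C4 of that chain bears Br9. In the product, N6 carries a positive charge and belongs to two rings, and bromide stands apart. N6-C4 forms and C4-Br9 breaks.

The forecaster reasoned that a neutral amine and a neutral alkyl bromide would become a separated cation and anion. It expected the step to be hard on that account, with a strongly ionic transition state. The tether was thought to help, with few rotors to freeze. The short chain should prevent a linear approach, and the forecaster judged that this bend would cost some energy. The forecaster judged N6 a moderately poor nucleophile. It reasoned that the attached cyclopropane carbon would draw electron density away and that the neighbouring amide carbonyl would do the same. The bicyclic frame should also resist a quaternary nitrogen. Some relief should come from the polar amide and cyano groups, which might steady the departing bromide. The forecaster concluded that the tether and this relief would offset part of the cost of separating charge. It guessed a single figure for the barrier.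

The forecaster reasoned that charge separation would need a long stretch of C4-Br9. It pictured N6-C4 as fairly short at the saddle point, though well above its final length.

Both geometries and energies were produced by OrbMol v2 (a neural network potential). Gas-phase free energy (low modes treated after Grimme, 1 atm and 298 K) is meant, counted from the minimum at the start of the path, save where noted. The step carries a barrier of 33.4 kcal/mol. The blind guess of 24.0 kcal/mol for the barrier came out 9.4 kcal/mol too low. For the step as a whole, the computation finds a reaction energy that comes to 9.7 kcal/mol between the path's two minima, with the products together as an ion pair. The barrier comes from a single starting conformer.

Now the geometry and the bonding of the two changing bonds. The Wiberg bond orders come from GFN2-xTB. The optimised structure of the saddle point has an N6-C4 bond order of 0.39 at the saddle point and a C4-Br9 bond order of 0.46. For the leaving bromide, the reactant has a C4-Br9 distance of 1.96 Å in the path's first minimum, and the transition state shows C4-Br9 of length 2.64 Å in the transition state. The forecast of 2.55 Å for C4-Br9 came out 0.09 Å too short. For the new bond, the product has N6-C4 at 1.52 Å at the path's product end, and the transition state shows an N6-C4 distance of 1.96 Å at the saddle. The forecast of 2.05 Å for N6-C4 ended up 0.09 Å too long. The potential approximates ωB97M-V with def2-TZVPD. The uphill reaction energy belongs to the gas phase. A polar solvent stabilises the ammonium and bromide ions, and there such a ring closure runs downhill.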